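`CC(C)(C)[S@@:2](=[O:6])[S:9][CH2:4]C1CC1`

Start with the ring of five reacting atoms at the saddle point of this step, C4, S9, S2, O6 and H4, and with the reaction as drawn: `CC(C)(C)[S@@:2](=[O:6])[S:9][CH2:4]C1CC1>>CC(C)(C)[S:2][OH:6].C1CC1[CH:4]=[S:9]`. The step drawn here, read from left to right, is a syn elimination of a thiosulfinate over five centres, giving a thiocarbonyl compound and a sulfenic acid. What is the starting molecule? You have a tert-butyl group on S2, and S2 also carries O6 through a double bond and S9 through a single bond. S9 is joined to C4, a methylene carbon. What does C4 bear beyond S9? It bears H4, a second hydrogen and a cyclopropyl ring of three carbons. Now, which bonds change? Take the hydrogen first: the H4-C4 bond breaks, and the H4-O6 bond forms. The S9-S2 bond breaks too, and this link is the one that held the two halves of the molecule to each other. The C4-S9 bond rises to a double bond, and the S2-O6 bond drops to a single bond. What does each reacting atom bear in the products? In the sulfenic acid, S2 holds the tert-butyl group and O6, which now carries the former H4. In the thiocarbonyl compound, C4 holds S9, the cyclopropyl ring and one hydrogen. Both barriers count from the reactant at its lowest located minimum, at B3LYP-D3(BJ)/def2-SVP, with geometries and harmonic frequencies of that level, as an ideal gas at 298.15 K and 1 atm; in this class one molecule passes through the saddle point. From electronic to Gibbs free energy a barrier adds three changes: zero-point energy, thermal enthalpy, and entropy times minus the temperature. In free energy the barrier of this step reads 15.3 kcal/mol, in electronic energy 18.6 kcal/mol: they differ by the correction, -3.3 kcal/mol. The class is counted over 96 steps: their median correction is -3.2 kcal/mol, and four in five of them fall between -4.1 kcal/mol and -2.8 kcal/mol; the step told here lies inside that range. With 3.2 kcal/mol taken off, the electronic barrier met the barrier in free energy within 0.9 kcal/mol in at least four of five counted steps; the same serves for a further step of the class. Checked on this step itself: 15.4 kcal/mol from the rule, 15.3 kcal/mol from the calculation, a distance of 0.1 kcal/mol, inside the margin.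

How often such an estimate holds was counted on some computed cases of the class; for further cases it may hold less often.

Oxidised sulfur needs a larger basis than def2-SVP. This step's electronic barrier is better taken from ωB97M-V/def2-TZVP, which on the same geometries gives 28.4 kcal/mol.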